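Start from the drawing: `CCC(=O)[C:2](=[O:8])[CH2:7][SiH:4](C)C>>CCC(=O)[C:2]([O:8][SiH:4](C)C)=[CH2:7]`. The forecaster pictured a cyclic arrangement of Si4, C7, C2 and O8 as the way through. The step drawn here, read from left to right, is a 1,3-shift of a silyl group from carbon to oxygen. On the left, C7 is a methylene group that carries Si4, and Si4 also carries one hydrogen and two methyl groups. C7 is bonded to the carbonyl carbon C2, whose oxygen is O8, and C2 is bonded to a second carbonyl group that bears the ethyl chain. On the right, Si4 sits on O8 and C7 is a methylene end, drawn double to C2. So Si4-C7 breaks, Si4-O8 forms, C2-O8 drops to a single bond and C7-C2 rises to a double bond.

The forecaster reasoned that silicon would briefly hold both the departing carbon and the carbonyl oxygen. It reasoned that silicon should tolerate that expanded coordination fairly well. The forecaster reasoned that the acyl group on C2 should make the carbonyl carbon more electrophilic and, mistakenly, that it should spread the developing charge, which in an enolate unit lies on the ends, here C7 and O8, and cannot delocalise into a group on the middle carbon. Both effects were expected to ease the shift. The forecaster judged that a ring-shaped shift with partial heterolysis of a silicon-carbon bond would still be costly. The forecaster expected Si4-C7 to be strongly stretched at the transition state, since C7 would need enough anionic character to pull electrons into the new double bond. It expected Si4-O8 to be well formed by then because the oxygen lone pair should attack silicon readily and the new bond should be strong. The forecaster concluded that both bonds would stand partway between their two ends, with the ring roughly even in its progress. It reasoned that the transition state would sit in the middle of the path, neither early nor late.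

Now to the calculation, beginning with the height of the climb. Unless something else is named, an energy here is an electronic energy at ωB97M-V/def2-TZVP on geometries from B3LYP-D3(BJ)/def2-SVP in the gas phase, and a barrier is counted from the minimum at the reactant end of the path. Computed for this step is a barrier in electronic energy above the minimum at the reactant end of the path at ωB97M-V/def2-TZVP//B3LYP-D3(BJ)/def2-SVP in the gas phase that comes to 33.1 kcal/mol. The blind forecast of 30.0 kcal/mol for the barrier in electronic energy above the minimum at the reactant end of the path at ωB97M-V/def2-TZVP//B3LYP-D3(BJ)/def2-SVP in the gas phase came out 3.1 kcal/mol too low. Next comes a -10.6 kcal/mol reaction energy in electronic energy between the minima at the two ends of the path at ωB97M-V/def2-TZVP//B3LYP-D3(BJ)/def2-SVP in the gas phase.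

Now the bonds at silicon. The silicon-carbon bond starts as Si4-C7 at 1.92 Å at the reactant end of the path. The optimised saddle point has Si4-C7 at 2.28 Å at the transition state. The forecast of 2.30 Å for Si4-C7 came out 0.02 Å too long, which counts as a hit. The silicon-oxygen bond ends as Si4-O8 at 1.70 Å at the product end of the path. The saddle point shows Si4-O8 at 2.01 Å at the transition state. The forecast of 1.95 Å for Si4-O8 came out 0.06 Å too short, which counts as a hit. The motion across the top of the climb comes as a single imaginary frequency of 458i cm-1. Within that motion, Si4-C7 makes up 67% of the stretching of the two forming and breaking bonds in the imaginary mode, and Si4-O8 makes up 33% of the stretching of the two forming and breaking bonds in the imaginary mode.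

Two further measures enter now, and the bond orders are of Wiberg's kind, in the IAO basis and the charges are IAO charges, at B3LYP-D3(BJ)/def2-SVP. How far have the bonds come by the top? Si4-C7 stands at 55% of its change in bond order at the transition state, and Si4-O8 stands at 51% of its change in bond order. The two forming and breaking bonds have made 53% of their change in bond order on average. At the transition state, Si4-C7 and Si4-O8 are about equally far along. Silicon holds Si4-O8 with a bond order of 0.40 at the transition state and Si4-C7 with a bond order of 0.37. Around C2 stand C7-C2 with a bond order of 1.39 and C2-O8 with a bond order of 1.38. On silicon there is Si4 with a charge of 0.98 e at the reactant end of the path, then Si4 with a charge of 1.05 e at the transition state. On C7 there is C7 with a charge of -0.57 e at the reactant end of the path, then C7 with a charge of -0.50 e at the transition state. On O8 there is O8 with a charge of -0.40 e at the reactant end of the path, then O8 with a charge of -0.50 e at the transition state. Along the path the bonds change in one stage. Last, the shape of the transition state. The blind forecast that the transition state would be central holds: this is a central transition state.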